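`C[C:7]([C-:9](C#N)[N+:3](c1ccc(F)cc1)=[CH2:2])=[O:8]`

On the left, the methylene carbon C2 is double-bonded to N3, and N3 bears a fluorophenyl ring and a formal positive charge. N3 is also joined to C9, which has a formal negative charge and carries a cyano group and an acetyl group. The acetyl carbon is C7, with a methyl group and the carbonyl oxygen O8 on it. The reaction as drawn is `C[C:7]([C-:9](C#N)[N+:3](c1ccc(F)cc1)=[CH2:2])=[O:8]>>C[C:7]1=[C:9](C#N)[N:3](c2ccc(F)cc2)[CH2:2][O:8]1`. The step drawn here, read from left to right, is a ring closure of an acyl azomethine ylide to a 4-oxazoline.

Which bonds have to change between the two drawings? The one new bond is C2-O8, and it closes a ring. The ring of the product has five members: O8, C2, N3, C9 and C7. In the drawing, N3-C2 drops to a single bond, C7-O8 drops to a single bond, and C9-C7 rises to a double bond. The methyl group stays on C7, the cyano group stays on C9, and the fluorophenyl ring stays on N3. The two formal charges of the left side are gone on the right.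

Where do the geometries come from? The saddle point and the minima on both sides were optimised at B3LYP-D3(BJ)/def2-SVP, and each other level named below is a single point on those geometries. Here the level is B3LYP-D3(BJ)/def2-SVP in the gas phase, energies are told in electronic energy and a barrier is measured from the reactant at its lowest located minimum, save where something else is named.

How high is the barrier at the level of the geometry itself? This ring closure meets a barrier that comes to 6.3 kcal/mol above the reactant at its lowest located minimum, in electronic energy at B3LYP-D3(BJ)/def2-SVP in the gas phase.

What do the single points give for that saddle point? One of them yields a barrier that comes to 5.4 kcal/mol above the reactant at its lowest located minimum, in electronic energy at B3LYP/6-31G(d)//B3LYP-D3(BJ)/def2-SVP in the gas phase. The next one yields a barrier that comes to 7.0 kcal/mol above the reactant at its lowest located minimum, in electronic energy at M06-2X/def2-TZVP//B3LYP-D3(BJ)/def2-SVP in the gas phase. The third one yields a barrier that comes to 4.7 kcal/mol above the reactant at its lowest located minimum, in electronic energy at PBE0-D3(BJ)/def2-TZVP//B3LYP-D3(BJ)/def2-SVP in the gas phase.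

What about the two ends of the path, the open reactant and the closed ring? The geometry's own level assigns the step a reaction energy that comes to -7.8 kcal/mol between the reactant and the product, each at its lowest located minimum, in electronic energy at B3LYP-D3(BJ)/def2-SVP in the gas phase. The single points assign it a reaction energy that comes to -9.3 kcal/mol between the reactant and the product, each at its lowest located minimum, in electronic energy at B3LYP/6-31G(d)//B3LYP-D3(BJ)/def2-SVP in the gas phase, and then a reaction energy that comes to -12.6 kcal/mol between the reactant and the product, each at its lowest located minimum, in electronic energy at M06-2X/def2-TZVP//B3LYP-D3(BJ)/def2-SVP in the gas phase. The remaining single point assigns it a reaction energy that comes to -12.1 kcal/mol between the reactant and the product, each at its lowest located minimum, in electronic energy at PBE0-D3(BJ)/def2-TZVP//B3LYP-D3(BJ)/def2-SVP in the gas phase.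

How far does each single-point barrier lie from the barrier at the geometry's own level? Taking the levels in the same order as before, from B3LYP-D3(BJ)/def2-SVP to B3LYP/6-31G(d)//B3LYP-D3(BJ)/def2-SVP the barrier, counted from the reactant at its lowest located minimum, moves by 0.9 kcal/mol: the two values count as about the same; both barriers are in electronic energy in the gas phase. For the next level, from B3LYP-D3(BJ)/def2-SVP to M06-2X/def2-TZVP//B3LYP-D3(BJ)/def2-SVP the barrier, counted from the reactant at its lowest located minimum, moves by 0.7 kcal/mol: the two values count as about the same; both barriers are in electronic energy in the gas phase. For the remaining level, from B3LYP-D3(BJ)/def2-SVP to PBE0-D3(BJ)/def2-TZVP//B3LYP-D3(BJ)/def2-SVP the barrier, counted from the reactant at its lowest located minimum, falls by 1.6 kcal/mol; both barriers are in electronic energy in the gas phase.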